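Let us begin with what is drawn on the board, the two molecules `C[C:2]#[N+:7][CH2-:1]` and `C/[CH:5]=[CH:8]/C1OCCO1`. In the first, a nitrile ylide, we see three atoms in a row: C1, N7 and C2. C1 is a methylene end with a formal negative charge and no substituent. N7 carries the formal positive charge. C2 sits at the other end and carries a methyl group. In the second molecule we have an alkene with two carbons, C5 and C8. C5 carries a hydrogen and a methyl group. C8 carries a hydrogen and an acetal carbon. That acetal carbon holds two oxygens, and the ring it belongs to has five atoms.

Now the fork. Each end of the ylide must find an alkene carbon, and there are two ways to pair them. On path 1 we write `C[C:2]#[N+:7][CH2-:1].C/[CH:5]=[CH:8]/C1OCCO1>>C[C:2]1=[N:7][CH2:1][C@H:8](C2OCCO2)[C@H:5]1C`. Here C2-C5 forms and C1-C8 forms. On path 2 we write `C[C:2]#[N+:7][CH2-:1].C/[CH:5]=[CH:8]/C1OCCO1>>C[C:2]1=[N:7][CH2:1][C@H:5](C)[C@H:8]1C1OCCO1`. Here C2-C8 forms and C1-C5 forms. On either path C5-C8 drops to a single bond, and the carbon-nitrogen triple bond of the drawing ends up as a double bond. Either product holds a new ring of five atoms. The two products differ in what stands where. In the path 1 product, the methyl on C2 and the methyl on C5 stand on neighbouring ring carbons, and the acetal group on C8 stands next to the bare methylene C1. In the path 2 product, the acetal group on C8 neighbours C2 with its methyl, and the methyl on C5 stands next to C1.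

What would one expect from these structures alone? The forecaster reasoned that the alkene would have only weak polarisation. It reasoned that the size of the groups and the weak inductive pull of the acetal should then make the choice. The forecaster thought that the acetal group would be the largest substituent at either alkene carbon, and that it should sit opposite the small C1. The forecaster argued that path 2 would bring the acetal group and the methyl on C2 into the same region. The forecaster reasoned that the inductive pull should leave C8 slightly poor in electrons, and that C1 would attack it, but that premise is probably mistaken, as such a pull usually leaves the far alkene carbon, C5, the poorer in electrons. The forecaster expected that path 1 would have the lower barrier.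

Energies are given in electronic energy at ωB97M-V/def2-TZVP//B3LYP-D3(BJ)/def2-SVP in the gas phase and a barrier is counted from the separated molecules, unless something else is named. The blind forecast that path 1 would have the lower barrier does not hold: the barrier in electronic energy above the separated molecules at ωB97M-V/def2-TZVP//B3LYP-D3(BJ)/def2-SVP in the gas phase on path 1, 5.6 kcal/mol, and that on path 2, 5.1 kcal/mol, are about the same.

Now we walk each path to its saddle point. The charges are IAO charges and the bond orders are of Wiberg's kind, in the IAO basis, at B3LYP-D3(BJ)/def2-SVP. How far have the new bonds come on path 1? C2-C5 has covered 24% of the way to its product bond order at the transition state of path 1, and C1-C8 has covered 22% of the way to its product bond order. Read as a pair, at the transition state of path 1, C2-C5 and C1-C8 are about equally far along. Path 2 has its own two bonds to look at. C2-C8 has covered 21% of the way to its product bond order at the transition state of path 2, and C1-C5 has covered 23% of the way to its product bond order. For this pair too, C1-C5 and C2-C8 are about equally far along at the transition state of path 2. Stepping back to the whole reaction, the transition state is early in both paths.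

Both paths start from the same two molecules. The calculation finds that the barrier in electronic energy above the separated molecules at ωB97M-V/def2-TZVP//B3LYP-D3(BJ)/def2-SVP in the gas phase of path 2 and that of path 1 lie 0.5 kcal/mol apart, which counts as about the same. Path 2 and path 1 lie too close to name a winner.

What do the charges at the two saddle points look like? Starting at the methyl-bearing end of the ylide, the charge on C2 at the transition state of path 1, 0.04 e, is more negative than that at the transition state of path 2, 0.08 e. At the methylene end, the charge on C1 at the transition state of path 1, -0.24 e, is more positive than that at the transition state of path 2, -0.28 e. On the alkene carbons of path 1 the calculation has C5 with a charge of -0.12 e at the transition state of path 1 and C8 with a charge of -0.20 e. On those of path 2 it has C8 with a charge of -0.17 e at the transition state of path 2 and C5 with a charge of -0.14 e.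

Past the saddle points the new rings are closed, and each path comes to its product. Computed from end to end, the reaction energy in electronic energy between the separate, relaxed molecules of the two sides at ωB97M-V/def2-TZVP//B3LYP-D3(BJ)/def2-SVP in the gas phase on path 1, -80.1 kcal/mol, and that on path 2, -79.3 kcal/mol, are about the same. We come back to the barriers for one last comparison: the barrier in electronic energy above the separated molecules at B3LYP-D3(BJ)/def2-SVP in the gas phase on path 1, 2.9 kcal/mol, and that on path 2, 2.1 kcal/mol, are about the same.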